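`CC[C@H:1]([CH2:4]C(F)(F)F)[O:6][C:8](SC)=[S:2]>>CC/[CH:1]=[CH:4]\C(F)(F)F.CS[C:8](=[O:6])[SH:2]`

`CCC(=O)[CH2:4][C@H:1](CC)[O:6][C:8](SC)=[S:2]>>CCC(=O)/[CH:4]=[CH:1]\CC.CS[C:8](=[O:6])[SH:2]`

Each of the two reactions drawn here, read from left to right, is a Chugaev elimination.

Same frame in the trifluoromethyl member and the propanoyl member: each reactant is a methyl xanthate ester of a secondary alcohol. C1 is the carbon carrying O6, and it also bears an ethyl group and one hydrogen. O6 is bonded to C8, which holds the thione sulfur S2 and a methylthio group. C4 is the neighbouring carbon, bonded to C1, and it carries H4.

In both, H4-S2 forms, while H4-C4 and C1-O6 break. C4-C1 rises to a double bond, O6-C8 rises to a double bond, and C8-S2 drops to a single bond. The reacting atoms S2, C8, O6, C1, C4 and H4 form a ring of six atoms at the transition state.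

One group is changed, and it stands on C4: a trifluoromethyl group in the trifluoromethyl member, a propanoyl group, joined through its carbonyl carbon, in the propanoyl member. C4 loses a bond in the reaction, so the changed group sits directly on a reacting atom, outside the ring of six.

Each reaction gives two products. One is an alkene with the C4-C1 double bond, ethyl on C1 and the changed group on C4. The other, the same in both, has C8 as a carbonyl carbon bonded to O6, to the methylthio group and to S2, with the former H4 on S2.

Both levels use one set of geometries, optimised at B3LYP-D3(BJ)/def2-SVP; no lower barrier is named where the two lie within 1.0 kcal/mol; all barriers here are electronic energies in the gas phase; both members' barriers are counted from the reactant at its lowest located minimum.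

For the trifluoromethyl member the barrier at B3LYP-D3(BJ)/def2-SVP is 38.8 kcal/mol, for the propanoyl member it is 34.1 kcal/mol, a gap of 4.7 kcal/mol with the propanoyl member as the lower.

At ωB97M-V/def2-TZVP the barrier is 45.1 kcal/mol for the trifluoromethyl member and 40.2 kcal/mol for the propanoyl member: the two lie 4.9 kcal/mol apart, and the propanoyl member has the lower barrier.

With the change of level the trifluoromethyl member's barrier moves by +6.3 kcal/mol and the propanoyl member's by +6.1 kcal/mol; with its sign, as the propanoyl member's barrier less the trifluoromethyl member's, the gap reads -4.7 kcal/mol and then -4.9 kcal/mol: a move of 0.2 kcal/mol.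

Across 118 counted pairs of 132 reactions in this class, by size, the median move is 5.8 kcal/mol for a barrier and 0.8 kcal/mol for a gap, and eight gaps of ten move by 1.5 kcal/mol or less; the order that is called at B3LYP-D3(BJ)/def2-SVP, in 85 pairs, stands at ωB97M-V/def2-TZVP in 64, is turned round in 1 and is too close to call in 20; the class's count takes in this pair too.

When a further pair of the class is taken up, the estimate of the gap at ωB97M-V/def2-TZVP is the gap at B3LYP-D3(BJ)/def2-SVP, to within 1.5 kcal/mol in eight cases of ten; a barrier by itself moves by 5.8 kcal/mol in the median, at least twice as far as a gap (0.8 kcal/mol); how true either level is lies outside these numbers.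

For this pair the gap's move is 0.2 kcal/mol: within the 1.5 kcal/mol that covers eight cases of ten; the pair's order holds: the propanoyl member has the lower barrier at B3LYP-D3(BJ)/def2-SVP and at ωB97M-V/def2-TZVP.

How often such an estimate holds was counted on some computed cases of the class; for further cases it may hold less often.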